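What sits on the reacting atoms? In `CC/[CH:7]=[N+:2](/C)[O-:8]`, C7 carries an ethyl group and a hydrogen, and its neighbour N2 carries a methyl group, the positive charge and O8 with the negative charge. In `FC(F)(F)C(F)(F)[CH:3]=[CH2:5]`, C3 carries the pentafluoroethyl group and C5 is a bare methylene end. The step to examine is `CC/[CH:7]=[N+:2](/C)[O-:8].FC(F)(F)C(F)(F)[CH:3]=[CH2:5]>>CC[C@@H:7]1[N:2](C)[O:8][CH2:5][C@H:3]1C(F)(F)C(F)(F)F`. The step drawn here, read from left to right, is a 1,3-dipolar cycloaddition of a nitrone to an alkene. Two bonds must form, C7-C3 and O8-C5. C7-N2 drops to a single bond, and C3-C5 drops to a single bond. The product `CC[C@@H:7]1[N:2](C)[O:8][CH2:5][C@H:3]1C(F)(F)C(F)(F)F` is a five-membered ring of C7, N2, O8, C5 and C3. The transition state computed here is the endo one.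

What could be foreseen from the drawing alone? The forecaster reasoned that two new sigma bonds replace two pi bonds, and it expected the step to run downhill. The forecaster reasoned that the pentafluoroethyl group should narrow the gap between the filled orbital of the nitrone and the empty orbital of the alkene. That should reduce the barrier against a simple alkyl alkene. The group should offer no conjugation, so the forecaster expected only a small gain.

What has to be fixed before a number means anything? Energies are given in electronic energy at ωB97M-V/def2-TZVP//B3LYP-D3(BJ)/def2-SVP in the gas phase and a barrier is counted from the separated molecules, unless something else is named. How high, then, is the saddle point? The calculation gives a barrier of 9.2 kcal/mol in electronic energy above the separated molecules at ωB97M-V/def2-TZVP//B3LYP-D3(BJ)/def2-SVP in the gas phase. The blind forecast of 16.0 kcal/mol for the barrier in electronic energy above the separated molecules at ωB97M-V/def2-TZVP//B3LYP-D3(BJ)/def2-SVP in the gas phase proved 6.8 kcal/mol too high.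

Is that bare electronic figure the whole story? Zero-point energy brings in a barrier of 10.7 kcal/mol in electronic energy with zero-point energy above the separated molecules at ωB97M-V/def2-TZVP//B3LYP-D3(BJ)/def2-SVP in the gas phase. Enthalpy comes next, with a barrier of 10.1 kcal/mol in enthalpy above the separated molecules at ωB97M-V/def2-TZVP//B3LYP-D3(BJ)/def2-SVP in the gas phase. The free energy then appears as a barrier of 24.2 kcal/mol in free energy (harmonic, 1 atm) above the separated molecules at ωB97M-V/def2-TZVP//B3LYP-D3(BJ)/def2-SVP in the gas phase.

Can the soft vibrations be trusted as harmonic? The treatment of low modes after Grimme gives each vibration an entropy between that of a harmonic oscillator and that of a free rotor, closer to the rotor the softer the vibration, while zero-point energy and enthalpy stay harmonic. With that treatment the saddle point stands at a barrier of 24.9 kcal/mol in free energy (low modes after Grimme, 1 atm) above the separated molecules at ωB97M-V/def2-TZVP//B3LYP-D3(BJ)/def2-SVP in the gas phase. Two further figures answer for the standard state: a barrier of 22.3 kcal/mol in free energy (harmonic, 1 M) above the separated molecules at ωB97M-V/def2-TZVP//B3LYP-D3(BJ)/def2-SVP in the gas phase and a barrier of 23.0 kcal/mol in free energy (low modes after Grimme, 1 M) above the separated molecules at ωB97M-V/def2-TZVP//B3LYP-D3(BJ)/def2-SVP in the gas phase.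

Does the electronic barrier depend on the level chosen? On the geometries optimised at B3LYP-D3(BJ)/def2-SVP, the saddle point's and those of the minima on both sides, the barrier in electronic energy above the separated molecules in the gas phase comes to 2.9 kcal/mol at B3LYP-D3(BJ)/def2-SVP, 11.4 kcal/mol at B3LYP/6-31G(d), 7.4 kcal/mol at M06-2X/6-311+G(d,p), 9.2 kcal/mol at ωB97X-D/6-311+G(d,p) and 9.2 kcal/mol at ωB97M-V/def2-TZVP. Each of these single-point levels can also be compared with the level of the geometry. Set against B3LYP-D3(BJ)/def2-SVP, B3LYP/6-31G(d)//B3LYP-D3(BJ)/def2-SVP raises the barrier, counted from the separated molecules, by 8.5 kcal/mol; both barriers are in electronic energy in the gas phase. Set against B3LYP-D3(BJ)/def2-SVP, M06-2X/6-311+G(d,p)//B3LYP-D3(BJ)/def2-SVP raises the barrier, counted from the separated molecules, by 4.5 kcal/mol; both barriers are in electronic energy in the gas phase. Set against B3LYP-D3(BJ)/def2-SVP, ωB97X-D/6-311+G(d,p)//B3LYP-D3(BJ)/def2-SVP raises the barrier, counted from the separated molecules, by 6.3 kcal/mol; both barriers are in electronic energy in the gas phase.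

Where does the step lead? One answer is a reaction energy that comes to -23.1 kcal/mol in electronic energy between the minima at the two ends of the path at B3LYP-D3(BJ)/def2-SVP in the gas phase. Another is a reaction energy that comes to -28.0 kcal/mol in electronic energy between the minima at the two ends of the path at ωB97M-V/def2-TZVP//B3LYP-D3(BJ)/def2-SVP in the gas phase. A third is a reaction energy that comes to -34.5 kcal/mol in electronic energy between the separate, relaxed molecules of the two sides at ωB97M-V/def2-TZVP//B3LYP-D3(BJ)/def2-SVP in the gas phase. The blind forecast of -30.0 kcal/mol for the reaction energy in electronic energy between the separate, relaxed molecules of the two sides at ωB97M-V/def2-TZVP//B3LYP-D3(BJ)/def2-SVP in the gas phase proved 4.5 kcal/mol too high.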